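What sits on the reacting atoms in `c1ccc([C:8]#[N+:1][S-:9])cc1.OC[C:3]#[CH:2]>>OC[c:3]1[c:8](-c2ccccc2)[n:1][s:9][cH:2]1`? A phenyl group stands on C8, and N1 lies between C8 and S9, with a formal positive charge on N1 and a formal negative charge on S9. On the alkyne, C3 carries the hydroxymethyl group and C2 carries a hydrogen. Two bonds form, C8-C3 and S9-C2. The product is a five-membered ring with its phenyl and hydroxymethyl groups on neighbouring ring carbons. As drawn, from left to right, this step is a 1,3-dipolar cycloaddition of a nitrile sulfide to an alkyne.

How high must the climb be? The forecaster reasoned that the nitrile sulfide would be a very reactive dipole. Its frontier orbitals should match an unactivated alkyne closely. The phenyl group was expected to damp that reactivity slightly, and having the two substituents side by side should cost a little more. What about the far end of the step? The forecaster argued that the dipole would start high in energy. Two weak pi bonds should become two strong sigma bonds, and a new aromatic ring should add to the gain.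

Before trusting any figure, what must be pinned down? Unless something else is named, barriers are counted from the separated molecules and given in electronic energy, in the gas phase, at ωB97M-V/def2-TZVP//B3LYP-D3(BJ)/def2-SVP. The climb then stands at a barrier that comes to 10.7 kcal/mol above the separated molecules, in electronic energy at ωB97M-V/def2-TZVP//B3LYP-D3(BJ)/def2-SVP in the gas phase. On the height of that climb, the blind forecast of 14.0 kcal/mol for the barrier in electronic energy above the separated molecules at ωB97M-V/def2-TZVP//B3LYP-D3(BJ)/def2-SVP in the gas phase came out 3.3 kcal/mol too high.

Is the separated pair the one possible zero to ask about? The two molecules also form a complex, a starting point of its own. Measured from there, the saddle point shows a barrier that comes to 16.4 kcal/mol above the complex of the two partners, in electronic energy at ωB97M-V/def2-TZVP//B3LYP-D3(BJ)/def2-SVP in the gas phase. How far apart do the two zeros lie? Counted from the complex of the two partners the barrier in electronic energy at B3LYP-D3(BJ)/def2-SVP in the gas phase is 6.9 kcal/mol higher than counted from the separated molecules. Keep basis-set superposition in mind: with a double-zeta basis, partners that sit close use each other's basis functions, so the complex and the saddle point both come out a few kcal/mol too low relative to the separated molecules.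

What happens when the structures stay fixed and the method changes? With the saddle point and the minima on both sides kept as optimised at B3LYP-D3(BJ)/def2-SVP, the barrier in electronic energy above the separated molecules in the gas phase comes to 7.2 kcal/mol at B3LYP-D3(BJ)/def2-SVP, 15.2 kcal/mol at B3LYP/6-31G(d), 6.4 kcal/mol at PBE0-D3(BJ)/def2-SVP, 8.2 kcal/mol at PBE0-D3(BJ)/def2-TZVP and 10.7 kcal/mol at ωB97M-V/def2-TZVP. How far does a single swap move the value? In electronic energy in the gas phase, the change from B3LYP-D3(BJ)/def2-SVP to B3LYP/6-31G(d)//B3LYP-D3(BJ)/def2-SVP raises the barrier, counted from the separated molecules, by 8.0 kcal/mol. By the same measure, in electronic energy in the gas phase, the change from B3LYP-D3(BJ)/def2-SVP to PBE0-D3(BJ)/def2-SVP//B3LYP-D3(BJ)/def2-SVP moves the barrier, counted from the separated molecules, by 0.8 kcal/mol: the two values count as about the same.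

Where does the step lead? The path ends on a -80.5 kcal/mol reaction energy between the minima at the two ends of the path, in electronic energy at ωB97M-V/def2-TZVP//B3LYP-D3(BJ)/def2-SVP in the gas phase. The same two minima give a -73.1 kcal/mol reaction energy between the minima at the two ends of the path, in electronic energy at B3LYP-D3(BJ)/def2-SVP in the gas phase. The step shows a -86.9 kcal/mol reaction energy between the separate, relaxed molecules of the two sides, in electronic energy at ωB97M-V/def2-TZVP//B3LYP-D3(BJ)/def2-SVP in the gas phase. The blind forecast of -62.0 kcal/mol for the reaction energy in electronic energy between the separate, relaxed molecules of the two sides at ωB97M-V/def2-TZVP//B3LYP-D3(BJ)/def2-SVP in the gas phase came out 24.9 kcal/mol too high.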